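For the step `C[CH2:7][C@H:8](C#N)[O:3][C:5](C)=[O:2]>>C/[CH:7]=[CH:8]/C#N.C[C:5](=[O:3])[OH:2]`, how high is the barrier and what does the transition state look like?

On first sight of the structures the forecaster pictured a ring of six atoms in which O2 would take H7 from C7 and C8-O3 would break. The forecaster reasoned that no catalyst would assist this transfer of hydrogen between carbon and oxygen. It reasoned that the methyl group on C7 would make the forming alkene more substituted and conjugated with the cyano group on C8. That would lessen the endothermicity and would pull the barrier somewhat below that of a plain ethyl acetate pyrolysis. For the geometry, the forecaster expected C8-O3 to be stretched well beyond its equilibrium value but unbroken at the transition state. The forecaster reasoned that H7 should sit roughly midway between carbon and oxygen, which would leave H7-O2 intermediate. The forecaster concluded that an endothermic step with so much bond reorganization should have its transition state past the midpoint, and that it would be late.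

The step drawn here, read from left to right, is an ester pyrolysis (syn elimination of an acid from a carboxylic or carbonic ester).

The drawing fixes what has to change. In the reactant, C8 bears the cyano group and the ester oxygen O3, and the neighbouring C7 bears the methyl group and H7. C5 carries the carbonyl oxygen O2. On the product side H7-O2 forms, while H7-C7 and C8-O3 break. C7-C8 rises to a double bond. Within the acid, O3-C5 rises to a double bond and C5-O2 drops to a single bond.

The energies come next, and what follows is electronic energy at ωB97M-V/def2-TZVP on geometries from B3LYP-D3(BJ)/def2-SVP in the gas phase, with each barrier counted from the minimum at the reactant end of the path, wherever nothing else is named. In energy, the step comes with a reaction energy that comes to 4.8 kcal/mol between the minima at the two ends of the path, in electronic energy at ωB97M-V/def2-TZVP//B3LYP-D3(BJ)/def2-SVP in the gas phase. For the climb itself, the calculation arrives at a 52.0 kcal/mol barrier above the minimum at the reactant end of the path, in electronic energy at ωB97M-V/def2-TZVP//B3LYP-D3(BJ)/def2-SVP in the gas phase. The blind forecast of 43.0 kcal/mol for the barrier in electronic energy above the minimum at the reactant end of the path at ωB97M-V/def2-TZVP//B3LYP-D3(BJ)/def2-SVP in the gas phase came out 9.0 kcal/mol too low.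

The geometry comes next, taken bond by bond around the ring. For the breaking bond on carbon, the optimised structures have H7-C7 measuring 1.10 Å at the reactant end of the path and H7-C7 measuring 1.30 Å at the transition state. The forming bond on oxygen comes with H7-O2 measuring 0.98 Å at the product end of the path and H7-O2 measuring 1.32 Å at the transition state. The forecast of 1.25 Å for H7-O2 came out 0.07 Å too short, which counts as a hit. The bond to the ester oxygen appears with C8-O3 measuring 1.44 Å at the reactant end of the path and C8-O3 measuring 1.99 Å at the transition state. The forecast of 2.02 Å for C8-O3 came out 0.03 Å too long, which counts as a hit.

Bond orders and charges come next, and charges are IAO charges and bond orders are Wiberg bond orders in the IAO basis, at B3LYP-D3(BJ)/def2-SVP. The three bonds drawn as forming or breaking stand with a bond order of 0.35 for H7-O2 at the transition state, a bond order of 0.47 for H7-C7 and a bond order of 0.37 for C8-O3. The bond order of C8-O3 at the transition state, 0.37, is smaller than that of H7-C7, 0.47. Elsewhere in the ring the calculation has a bond order of 1.30 for C7-C8 at the transition state, a bond order of 1.42 for O3-C5 and a bond order of 1.44 for C5-O2. The migrating hydrogen appears as H7 with a charge of 0.15 e at the reactant end of the path and H7 with a charge of 0.27 e at the transition state. The ester oxygen appears as O3 with a charge of -0.35 e at the reactant end of the path and O3 with a charge of -0.45 e at the transition state.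

How far has each bond come? H7-O2 stands at 43% of its change in bond order, and H7-C7 stands at 51% of its change in bond order. C8-O3 stands at 60% of its change in bond order. On average the three forming and breaking bonds stand at 51% of their change in bond order. Along the path the bonds change in one stage. As to the position on the path, the blind forecast that the transition state would be late does not hold: the transition state is central.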